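Exam question: follow the step `C[N-:1][N+:4]#[C:5]C(F)(F)F.COC[C:7](C(=O)OC)=[CH2:3]>>COC[C@:7]1(C(=O)OC)[C:5](C(F)(F)F)=[N:4][N:1](C)[CH2:3]1` along its path and give the bonds that change, the place of the transition state and the height of the barrier.

The reacting atoms form a ring of five atoms: N1, N4 and C5 from `C[N-:1][N+:4]#[C:5]C(F)(F)F`, C7 and C3 from `COC[C:7](C(=O)OC)=[CH2:3]`. Of the three atoms in the former, N1 carries a methyl group and the negative charge, N4 carries the positive charge, and C5, triply bonded to N4, bears the trifluoromethyl group. In the alkene, C7 bears the ester group and a methoxymethyl group and is doubly bonded to C3, a methylene end. The drawn product `COC[C@:7]1(C(=O)OC)[C:5](C(F)(F)F)=[N:4][N:1](C)[CH2:3]1` closes this ring and carries no formal charges. There, N1 is bonded to N4, to C3 and to its methyl group, and C3 is a ring methylene between N1 and C7. C5 is bonded to C7 and to the trifluoromethyl group and doubly to N4, while C7 has four carbon neighbours. Every atom of the two reactants stands in the product. Two bonds form, C5-C7 and N1-C3. C5-N4 drops to a double bond and C7-C3 drops to a single bond. As drawn, from left to right, this step is a 1,3-dipolar cycloaddition of a nitrile imine to an alkene.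

What follows is electronic energy at B3LYP-D3(BJ)/def2-SVP in the gas phase, with each barrier counted from the complex of the two partners, wherever nothing else is named. The charges are IAO charges and the bond orders are of Wiberg's kind, in the IAO basis.

The pairs of atoms to watch are C5 with C7 and N1 with C3. 25% of the way along the stretch of the path in which the bonds change, the electronic energy at B3LYP-D3(BJ)/def2-SVP in the gas phase lies 7.0 kcal/mol above the complex of the two partners; C5-C7 measures 2.51 Å (bond order 0.12), N1-C3 measures 2.44 Å (0.15).

Where does the transition state lie? The transition state lies at 36% of the stretch of the path in which the bonds change. What separates C5 from C7 and N1 from C3 at that place? 36% of the way along the stretch of the path in which the bonds change, the electronic energy at B3LYP-D3(BJ)/def2-SVP in the gas phase lies 7.6 kcal/mol above the complex of the two partners; C5-C7 measures 2.40 Å (bond order 0.20), N1-C3 measures 2.31 Å (0.25). The climb comes out as a barrier that comes to 7.6 kcal/mol in electronic energy above the complex of the two partners at B3LYP-D3(BJ)/def2-SVP in the gas phase. Beside it stands a barrier that comes to 9.7 kcal/mol in electronic energy above the complex of the two partners at ωB97M-V/def2-TZVP//B3LYP-D3(BJ)/def2-SVP in the gas phase.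

Is this transition state early or late? At the transition state the two forming bonds stand, on average, at 23% of their change in bond order; under 40% counts as early and over 60% as late, so it is early; the per cent of the stretch measures something else, the place on the way. Along the path the bonds change in one stage.

Beyond the transition state, look again at C5-C7 and N1-C3. 97% of the way along the stretch of the path in which the bonds change, the electronic energy at B3LYP-D3(BJ)/def2-SVP in the gas phase lies 40.6 kcal/mol below the complex of the two partners; C5-C7 measures 1.72 Å (bond order 0.87), N1-C3 measures 1.56 Å (0.93). The path goes on beyond the point at 97% of that stretch: the energy there is still 18.0 kcal/mol above the minimum at the product end of the path. The step has a reaction energy that comes to -58.6 kcal/mol in electronic energy between the minima at the two ends of the path at B3LYP-D3(BJ)/def2-SVP in the gas phase.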